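In `Clc1cccc(/[CH:6]=[CH:9]\[O:7][CH2:1][C:8]#[CH:3])c1>>Clc1cccc([C@H:6]([CH:3]=[C:8]=[CH2:1])[CH:9]=[O:7])c1`, which bonds have to be made and which broken?

The bond to make is C6-C3 and the bond to break is O7-C1. The step drawn here, read from left to right, is a propargyl Claisen-type [3,3]-sigmatropic rearrangement to an allene. Let us read the reactant along its chain of reacting atoms. C6 carries one hydrogen and the aryl group, a benzene ring with chlorine meta to the point of attachment. C6 is joined by a double bond to C9, which carries one hydrogen and O7; as drawn, the aryl group and O7 stand cis across that double bond. O7 is an ether oxygen, joined by single bonds to C9 and to C1. C1 is a methylene carbon, and it links O7 to C8. C8 and C3 are the two carbons of a terminal alkyne, with one hydrogen on C3. That makes a chain of six atoms, C6, C9, O7, C1, C8 and C3, and its two ends, C6 and C3, are the atoms of the new bond. At the saddle point the reacting atoms form a ring of six atoms. Four further bonds change order in the same step. C6-C9 drops to a single bond and C9-O7 rises to a double bond. C8-C3, a triple bond in the reactant, drops to a double bond, and C1-C8 rises to a double bond. The product has an aldehyde at C9 and an allene running through C3, C8 and C1, with a methylene end at C1. C6 is now a stereocentre as drawn, bearing its hydrogen, the aryl group, the aldehyde carbon C9 and the allene carbon C3.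

Electronic energies in the gas phase, barriers from the reactant at its lowest located minimum; both levels on geometries from B3LYP-D3(BJ)/def2-SVP. From M06-2X/def2-TZVP to ωB97M-V/def2-TZVP this step's barrier goes from 35.0 kcal/mol to 33.5 kcal/mol: by -1.5 kcal/mol. The 177 steps of its class computed alike show -1.3 kcal/mol in the median for that change, eight of ten between -1.8 kcal/mol and -0.9 kcal/mol: this step lies inside that span. A next step of this class computed alike: its barrier at M06-2X/def2-TZVP plus the class's median, give or take 0.5 kcal/mol, is what to expect at ωB97M-V/def2-TZVP: it held in eight of ten or more of these steps. For this step too the sum came within the allowance: 33.7 kcal/mol, 0.2 kcal/mol from its barrier at ωB97M-V/def2-TZVP; without the median added the miss is 1.5 kcal/mol; this step is one of the 177 steps counted.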